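Let us start with what stands on the board: `C[N+:6](=[CH2:5])[CH-:7]/[CH:2]=[CH:4]\[CH3:8]>>C[N:6]([CH3:5])/[CH:7]=[CH:2]\[CH:4]=[CH2:8]`. N6 holds the formal positive charge and carries a methyl group. It is joined by a double bond to the methylene carbon C5 and by a single bond to C7, which holds the formal negative charge. From C7 the chain runs to C2, then through a double bond to C4, and C4 carries the methyl carbon C8, which holds H8. The chain from C8 through C4, C2, C7 and N6 to C5 has six atoms, and H8 has to travel from one end of it to the other.

As drawn, from left to right, this step is a [1,6] shift of hydrogen from a methyl group, cis to the dipole on the far carbon of the vinyl group, to the methylene end of a vinyl azomethine ylide, giving an N-methyl-1-aminodiene.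

What has to change? H8-C5 forms and H8-C8 breaks. As drawn, C8-C4 and C2-C7 each rise to a double bond, while C4-C2 and N6-C5 each drop to a single bond. That leaves us with several open questions. Where does H8 stand at the saddle point? Has one of its two bonds come further than the other? What happens meanwhile in the chain? How high is the climb, and where does the step end?

We begin with H8 itself. The path opens with H8-C8 measuring 1.12 Å at the reactant end of the path and closes with H8-C5 measuring 1.11 Å at the product end of the path. Between these ends, the saddle point has H8-C5 at 1.53 Å and H8-C8 at 1.28 Å at the transition state.

Lengths of two different bonds are hard to compare directly, so we turn to bond orders and charges: bond orders are Wiberg bond orders in the IAO basis and charges are IAO charges, at B3LYP-D3(BJ)/def2-SVP. Now for the progress of each bond: H8-C5 has covered 33% of the way to its product bond order at the transition state, and H8-C8 has covered 34% of the way to its product bond order. Put side by side, at the transition state, H8-C8 and H8-C5 are about equally far along. The calculation assigns the step a synchronicity of 0.98 at the transition state.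

And where does that place the saddle point between the two ends? On average the two forming and breaking bonds stand at 34% of their change in bond order at the transition state, and the saddle point is early. The path has a single stage.

What does the chain look like at that point? The optimised structure has C8-C4 with a bond order of 1.28 at the transition state, C2-C7 with a bond order of 1.40 and C4-C2 with a bond order of 1.49. At the nitrogen end we find N6-C5 with a bond order of 1.23.

What charge does the travelling hydrogen carry? The calculation has 0.13 e on H8 at the reactant end of the path, and then 0.13 e on H8 at the transition state.

Now for the height of the climb. What follows is electronic energy at ωB97M-V/def2-TZVP on geometries from B3LYP-D3(BJ)/def2-SVP in the gas phase, with each barrier counted from the reactant at its lowest located minimum, wherever nothing else is named. For this step the calculation gives an 8.5 kcal/mol barrier at ωB97M-V/def2-TZVP//B3LYP-D3(BJ)/def2-SVP in the gas phase, in electronic energy, above the reactant at its lowest located minimum. Does a polar continuum change the picture? Going from the gas phase to the SMD (solvation model based on density) continuum model of acetonitrile at B3LYP-D3(BJ)/def2-SVP, in electronic energy, moves the barrier, counted from the reactant at its lowest located minimum, by 0.6 kcal/mol: the two values count as about the same.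

Finally, where does the step end? Between its two ends we have a -25.3 kcal/mol reaction energy at ωB97M-V/def2-TZVP//B3LYP-D3(BJ)/def2-SVP in the gas phase, in electronic energy, between the reactant and the product, each at its lowest located minimum.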